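Which bonds change in the step `C#[C:3]/[C:1](=[CH:2]/O)[NH2:5]>>C#[C:3][CH:2](O)[C-:1]=[NH2+:5]`, and what barrier does it carry? In the reactant, C1 carries the amino group through N5 and the ethynyl group through C3, while C2 bears a hydroxyl group and one hydrogen. A double bond joins C1 and C2. A carbon-carbon bond forms, a carbon-carbon bond breaks, a carbon-nitrogen single bond becomes a double bond and a carbon-carbon double bond becomes a single bond: this step and the other members of its class, steps that start from one molecule, taken from a public data set and computed anew, share this pattern of bonds. The class takes in which changing bonds share an atom and leaves out all else in a structure; in size the members go up to 10 non-hydrogen atoms. The reactant is an open chain of four carbons, and it is at once an enol and an enamine. C3 is the inner carbon of the ethynyl group, and the triple bond runs from C3 to a terminal carbon with one hydrogen. The four reacting atoms are C1, C2, C3 and N5. C2-C3 forms and C1-C3 breaks. C1-N5 rises to a double bond and C1-C2 drops to a single bond. At the saddle point, three of the four labelled atoms form a ring, and the fourth lies outside it. In the product, the ethynyl group stands on C2, a saturated carbon that now has four single bonds: to the hydroxyl oxygen, to its hydrogen, to C3 and to C1. C1 now bears N5 and C2 alone, with a formal negative charge, and N5 has the formal positive charge. In this class one molecule passes through the saddle point; level, geometries and harmonic frequencies: B3LYP-D3(BJ)/def2-SVP, gas phase; both barriers count from the minimum at the reactant end of the path. No vibration is ever at rest; what all of them keep at absolute zero is the zero-point energy, and its change enters the barrier. This step has an electronic barrier of 61.8 kcal/mol; with zero-point energy it stands at 60.0 kcal/mol: a correction of -1.8 kcal/mol. Among 110 steps of this class the correction runs from -2.6 kcal/mol to -1.6 kcal/mol in four cases of five, with -2.0 kcal/mol as its median; the step told here lies inside that range. The rule to carry over: electronic barrier less 2.0 kcal/mol gives the barrier with zero-point energy, within 0.6 kcal/mol for at least four in five counted steps. For this step the median correction gives 59.8 kcal/mol, the computed barrier 60.0 kcal/mol: a gap of 0.2 kcal/mol, inside the margin.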